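The reactant `[C-:4]#[N+:9][c:5]1cccc(Br)c1` is a benzene ring with two substituents: an isocyano group on C5 and a bromine on a ring carbon in the meta position to C5. Both ring neighbours of C5 bear hydrogen, and one of them stands between C5 and the bromine-bearing carbon. The two remaining ring carbons bear hydrogen as well. The step as drawn is `Brc1ccc[c:5]([N+:9]#[C-:4])c1>>Brc1ccc[c:5]([C:4]#[N:9])c1`. As drawn, from left to right, this step is a rearrangement of an isocyanide to a nitrile.

The isocyano group is attached to the ring through its nitrogen, N9, and its carbon, C4, is terminal. The drawing has a triple bond between these two atoms, with a formal positive charge on N9 and a formal negative charge on C4. In the reactant, C4 bears no atom other than N9. C5 is bonded to its two ring neighbours and to N9. Two bonds change in this step, and C5 is an atom of both. The C5-N9 bond breaks, and the C5-C4 bond forms. The carbon-nitrogen triple bond is drawn on both sides of the arrow. The bromine and the four ring hydrogens are bonded to none of the reacting atoms, and they stand in the same places on both sides. Reactant and product each hold seven carbons, four hydrogens, one nitrogen and one bromine. In the product `[N:9]#[C:4][c:5]1cccc(Br)c1`, the new bond joins C5 to C4, which now bears the ring and N9; N9 is terminal, and both atoms of the cyano group are drawn free of formal charge.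

Gas phase, electronic energies, barriers from the reactant at its lowest located minimum; the geometries come from B3LYP-D3(BJ)/def2-SVP. 42.0 kcal/mol at B3LYP/def2-SVP, 42.3 kcal/mol at B3LYP-D3(BJ)/def2-SVP: this step's barrier moves by +0.3 kcal/mol between the two. Among the 192 steps of its class computed alike the median move is +0.2 kcal/mol; between -0.1 kcal/mol and +0.4 kcal/mol lie eight of ten: this step lies inside that span. Between B3LYP/def2-SVP and B3LYP-D3(BJ)/def2-SVP the class's median move is small, +0.2 kcal/mol: on a next step of this class computed alike it is the allowance that counts: 0.3 kcal/mol around the barrier at B3LYP/def2-SVP with the median added, as in eight of ten or more of these steps. Held against this step: the sum, 42.2 kcal/mol, lies 0.1 kcal/mol from the barrier at B3LYP-D3(BJ)/def2-SVP, 42.3 kcal/mol: inside the allowance.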